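`COC(=O)[C:7]1=[C:10](c2ccc([N+](=O)[O-])cc2)[O:6][C:5](=[O:9])[C:3]1=[O:1]`

The bonds to watch are O6-C5 and C5-C3, and the step to read them in is `COC(=O)[C:7]1=[C:10](c2ccc([N+](=O)[O-])cc2)[O:6][C:5](=[O:9])[C:3]1=[O:1]>>COC(=O)[C:7]([C:10](c1ccc([N+](=O)[O-])cc1)=[O:6])=[C:3]=[O:1].[C-:5]#[O+:9]`. As drawn, from left to right, this step is a loss of carbon monoxide from a furan-2,3-dione to an alpha-oxoketene.

I read it the way I read any scheme on the board, left side to right side. The reactant is a five-membered ring made of C7, C10, O6, C5 and C3. Going round it, C7 and C10 share the one carbon-carbon double bond of the ring, and O6 is the ring oxygen. C5 and C3 are two carbonyl carbons sitting next to each other, C5 carrying O9 and C3 carrying O1. With O6 attached, C5 is the carbonyl of an ester inside the ring, and C3, flanked by C5 and C7, is a ketone carbonyl.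

C5 has three neighbours: O6, C3 and O9. So breaking O6-C5 and C5-C3 frees C5 with O9 still on it, and that pair is the carbon monoxide, `[C-]#[O+]`. One molecule goes in and two come out, with every heavy atom accounted for on the right. No two atoms that start apart end up bonded, and the rest of the step is a reshuffling of bonds already there.

The ring opens, and what remains is the open chain `COC(=O)[C:7](=[C:3]=[O:1])[C:10](=[O:6])c1ccc([N+](=O)[O-])cc1`, the alpha-oxoketene. Walk along that chain. O6-C10 rises to a double bond, which makes C10 and O6 a ketone carbonyl. C7-C10 drops to a single bond. C3-C7 rises to a double bond, and with O1 still on C3, the ketene unit runs from C7 through C3 to O1. C5-O9, drawn as a double bond in the ring, is the triple bond of carbon monoxide on the right, with a formal minus charge on C5 and a formal plus charge on O9.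

Now the groups at the reacting atoms. C7 bears a methyl ester group, joined through the ester carbonyl carbon, and keeps it in the product. C10 bears a phenyl ring with a nitro group para to the point of attachment, and keeps that too. C3 and C5 carry nothing beyond the atoms already named, and no hydrogen stands on any reacting atom.

A bond's progress is the share made of its change in Wiberg bond order from end to end of the path; the energies, electronic, in the gas phase, at B3LYP-D3(BJ)/def2-SVP, count from the minimum at the reactant end of the path. The barrier comes to 29.4 kcal/mol, the reaction energy to +17.0 kcal/mol. The saddle point in numbers: O6-C5 2.08 Å (bond order 0.23) and C5-C3 2.07 Å (bond order 0.37). 67%: so far, on the mean, the two breaking bonds have come at the saddle point; over 158 steps of the class, computed alike, the median is 69%, and the middle eight tenths run from 65% to 74%: this step lies inside that span. Cut in two at their median reaction energy, +18.8 kcal/mol, these steps part so: the less uphill half has its saddle points at a median of 67%, the other half at 72%: in this class the bonds have come less far at the saddle points of the less uphill steps; this step is of the less uphill half. Three classes computed alike, in the order of their median reaction energies, each with that median and with the median of how far the bonds have come at its saddle points: 65 steps of the kind a loss of carbon dioxide from a dioxazolone to an isocyanate (the Lossen type): -46.0 kcal/mol, 45%; 142 steps of the kind a loss of carbon dioxide from a beta-lactone ([2+2] cycloreversion to an alkene): -14.7 kcal/mol, 59%; this step's own class, 158 steps: +18.8 kcal/mol, 69%. Of every 100 steps of this step's class 78 have the bond in O6-C5's place further along at the saddle point, 0 the one in C5-C3's place, and in 22 the two are level or no call can be made; in this step O6-C5 is the further along. In this step's class the bonds have come within 5 points of the class's median in eight of ten or more of the steps: so much to allow for on a next step of the class; less far the less uphill that next step is. With the geometries unchanged, a better level, ωB97M-V/def2-TZVP, gives this step a reaction energy of +8.0 kcal/mol. At ωB97M-V/def2-TZVP the median reaction energy for this step's class would be about +12 kcal/mol in place of +18.8 kcal/mol.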